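Across `C[S@:3]([CH2:8][C:4](c1ccco1)=[CH2:7])=[O:5]>>C[S:3][O:5][CH2:7][C:4](c1ccco1)=[CH2:8]`, C7-O5 forms. In the same step, C8-S3 breaks. On the left stands a neutral sulfoxide: S3 carries a methyl group, the oxygen O5 through a double bond as drawn, and the methylene carbon C8. C8 is joined to C4, and C4 is doubly bonded to the terminal methylene carbon C7. On the right stands an open-chain isomer: S3 keeps its methyl group and is joined to O5 by a single bond, O5 is bonded to C7, and the double bond runs from C4 to C8.

The step drawn here, read from left to right, is a [2,3]-sigmatropic rearrangement of an allylic sulfoxide or selenoxide (the Mislow-Evans type).

Atom by atom, the change runs through a chain of three carbons and the sulfur-oxygen unit attached at one end of it. C7 enters as an alkene terminus with two hydrogens and leaves as a methylene carbon bonded to O5. C8 enters as a methylene carbon bonded to S3 and leaves as an alkene terminus with two hydrogens. C4-C8 rises to a double bond, and C7-C4 drops to a single bond. S3-O5 drops to a single bond. O5 thus stays on S3 and gains C7 as a second neighbour, while S3 loses C8. At the saddle point, the reacting atoms S3, O5, C7, C4 and C8 form a ring of five atoms.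

The substitution at these atoms is sparse as drawn. C4, the middle carbon of the chain, bears a furan ring, attached through the ring carbon next to the ring oxygen. This furan ring has five ring atoms, carries no further group, and stands unchanged on both sides of the arrow. C7 and C8 bear hydrogens and no other substituent. The methyl group on S3 is the sole carbon group at sulfur besides C8. The reactant is drawn with a defined configuration at S3, and the product is drawn with no stereo mark at that atom.

At B3LYP-D3(BJ)/def2-SVP in the gas phase: electronic energies, counted from the minimum at the reactant end of the path; a bond's progress is the share made of its change in Wiberg bond order between the path's two ends. 13.8 kcal/mol is the barrier, -10.7 kcal/mol the reaction energy. At the saddle point C7-O5 measures 2.04 Å (bond order 0.38) and C8-S3 measures 2.44 Å (bond order 0.38). 46%: so far, on the mean, the two forming and breaking bonds have come at the saddle point; over 96 steps of the class, computed alike, the median is 45%, and the middle eight tenths run from 39% to 49%: this step lies inside that span. These steps split at their median reaction energy, -10.2 kcal/mol: the more downhill half has its saddle points at a median of 43%, the other half at 47%: in this class the bonds have come less far at the saddle points of the more downhill steps; this step is of the more downhill half. Taken class by class, 154 classes computed alike: the classes' saddle points lie at a median of 26% in the third with the most downhill median reaction energies (-108.0 kcal/mol to -35.0 kcal/mol), 39% in the middle third, 51% in the third at the uphill end (-10.0 kcal/mol to +38.3 kcal/mol); this step's class, at -10.2 kcal/mol, belongs to the middle third; for related steps textbooks know this direction, the more downhill the earlier the saddle point, as the Hammond postulate. Eight of ten or more of the steps of this step's class keep within 6 points of its median; allow for as much on a next step of the class; less far the more downhill that next step is. Oxidised sulfur needs a larger basis than def2-SVP. With the geometries unchanged, a better level, ωB97M-V/def2-TZVP, gives this step a barrier of 25.6 kcal/mol and a reaction energy of -0.2 kcal/mol. At ωB97M-V/def2-TZVP the median reaction energy for this step's class would be about -1 kcal/mol in place of -10.2 kcal/mol. In solution an allylic sulfoxide is as a rule more stable than its sulfenate, so that rearrangement usually runs slightly uphill.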